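`C[C:8](C)=[S+:9][O-:1].Fc1cc(F)cc([C:3]#[CH:6])c1`

C8-C3 and O1-C6 are the bonds to make in `C[C:8](C)=[S+:9][O-:1].Fc1cc(F)cc([C:3]#[CH:6])c1>>C[C:8]1(C)[S:9][O:1][CH:6]=[C:3]1c1cc(F)cc(F)c1`. The step drawn here, read from left to right, is a 1,3-dipolar cycloaddition of a sulfine (a thiocarbonyl oxide) to an alkyne. Left side, first molecule: the sulfine `C[C:8](C)=[S+:9][O-:1]`, a three-atom chain with S9 in the middle. C8 is double-bonded to S9, and S9 is single-bonded to O1. The drawing puts a formal plus charge on S9 and a formal minus charge on O1. C8 also carries two methyl groups. Left side, second molecule: the alkyne `Fc1cc(F)cc([C:3]#[CH:6])c1`, with a triple bond between C3 and C6. It's a terminal alkyne: C6 carries a hydrogen, while C3 carries a phenyl ring with fluorine on both meta positions. Each new bond joins one end of the chain to one end of the triple bond. The carbon end, C8, joins the ring-bearing C3, and the oxygen end, O1, joins the hydrogen-bearing C6. Right side: one molecule, `C[C:8]1(C)[S:9][O:1][CH:6]=[C:3]1c1cc(F)cc(F)c1`, built on a five-membered ring of three carbons, one sulfur and one oxygen, with sulfur and oxygen adjacent. No bond is drawn as broken outright. C8-S9 drops to a single bond. C3-C6, a triple bond on the left, is a double bond here. The product is drawn with no formal charges on S9 or O1. C8 ends up with four single bonds: two to the methyl groups, one to S9 and one to C3.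

All energies are electronic energies in the gas phase; reaction energies are differences between the separate, relaxed molecules of the two sides; both levels are run on one set of geometries, from B3LYP-D3(BJ)/def2-SVP. The reaction energy of this step is -48.1 kcal/mol at B3LYP/def2-SVP, -57.4 kcal/mol at B3LYP-D3(BJ)/def2-SVP: the reaction energy shifts by -9.3 kcal/mol. Over 679 counted steps of this class, the same change of level shifts the reaction energy by -8.7 kcal/mol in the median, by -10.6 kcal/mol to -6.5 kcal/mol in eight of ten; this step is among those counted and lies inside that span. With a further step of this class in hand, take 8.7 kcal/mol off the value at B3LYP/def2-SVP, and the result estimates that step's reaction energy at B3LYP-D3(BJ)/def2-SVP, give or take 2.2 kcal/mol (how far that span reaches from its median); that margin is on the change of level alone. On this step: -48.1 kcal/mol less 8.7 kcal/mol gives -56.8 kcal/mol, against -57.4 kcal/mol at B3LYP-D3(BJ)/def2-SVP; the two values lie 0.6 kcal/mol apart, inside the margin. Oxidised sulfur needs a larger basis than def2-SVP. This step's reaction energy is better taken from ωB97M-V/def2-TZVP, which on the same geometries gives -45.9 kcal/mol.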